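I start with the bonds that have to be broken and made in `O=[N+]([O-])c1cccc([C:9]2=[C:3](Cl)[C@H:5]3CC[C@@H:1]2[C:6]3=[O:4])c1>>[O+:4]#[C-:6].O=[N+]([O-])c1cccc([C:9]2=[CH:1]CC[CH:5]=[C:3]2Cl)c1`. C5-C6 breaks. C1-C6 breaks. That is two bonds broken, both at C6. C5-C3 rises to a double bond. C9-C1 rises to a double bond. C3-C9 drops to a single bond. C6-O4 is drawn double on the left and triple on the right. The step drawn here, read from left to right, is a cheletropic loss of carbon monoxide from a cyclic ketone to a diene.

Now I read the reactant atom by atom. O4 is bonded to C6 alone. C6 is the carbonyl carbon, and it is bonded to C1 and C5, so it bridges them. C1 and C5 each carry one hydrogen. They are linked on one side through two methylene carbons and on the other side through C9 and C3. C3 bears the chlorine. C9 bears the benzene ring that carries the nitro group. The larger ring of the bicyclic ketone has six atoms. No bond of the nitro group or of the benzene ring changes.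

On the right stand two species. One is carbon monoxide, made of C6 and O4 alone. The other keeps the chlorine on C3 and the benzene ring on C9. Its double bonds lie at C5-C3 and C9-C1, joined through C3-C9. The ring of that diene still has six atoms.

That is the drawing settled. Here is what I have to find out. Where on the path does the transition state lie? How long are C5-C6 and C1-C6 there? How high is it? In how many stages do the bonds change? And where does the right side stand in energy against the left?

I need energies now. What follows is electronic energy at B3LYP-D3(BJ)/def2-SVP in the gas phase wherever nothing else is named, with each barrier counted from the minimum at the reactant end of the path. I also need a measure for each bond. By bond order is meant the Wiberg bond order in the IAO basis.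

My gauge is the pair of bonds to C6. I look at them on the climb. In the calculation, at 26% of the stretch of the path in which the bonds change the electronic energy at B3LYP-D3(BJ)/def2-SVP in the gas phase is 25.5 kcal/mol above the minimum at the reactant end of the path, with C5-C6 at 1.92 Å (bond order 0.64), C1-C6 at 1.77 Å (0.75).

I take that as my first mark on the path. Now I go to the transition state. Where does it lie? The transition state comes at 50% of the stretch of the path in which the bonds change. I read the same two bonds there. In the path as computed, at 50% of the stretch of the path in which the bonds change the electronic energy at B3LYP-D3(BJ)/def2-SVP in the gas phase is 35.5 kcal/mol above the minimum at the reactant end of the path, with C5-C6 at 2.16 Å (bond order 0.36), C1-C6 at 2.05 Å (0.42).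

Next comes the height. Reaching the transition state costs a barrier in electronic energy above the minimum at the reactant end of the path at B3LYP-D3(BJ)/def2-SVP in the gas phase that comes to 35.5 kcal/mol. Beside it stands a barrier in electronic energy above the minimum at the reactant end of the path at ωB97M-V/def2-TZVP//B3LYP-D3(BJ)/def2-SVP in the gas phase that comes to 37.6 kcal/mol.

How do I class the transition state by the bond changes? Judged by how far the bond changes have come, the transition state is central. And the number of stages? Along the path the bonds change in one stage. For the two bonds to C6 I note one mark each. C5-C6 reaches half of its change at 42% of the stretch of the path in which the bonds change. C1-C6 reaches half of its change at 47% of that stretch.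

Beyond the transition state I stay with the same two bonds. The calculation then has it that at 96% of the stretch of the path in which the bonds change the electronic energy at B3LYP-D3(BJ)/def2-SVP in the gas phase is 21.0 kcal/mol above the minimum at the reactant end of the path, with C5-C6 at 2.64 Å (bond order 0.05), C1-C6 at 2.57 Å (0.06). The point at 96% of that stretch is not the path's end: its energy stands 11.3 kcal/mol above the minimum at the product end of the path. The step comes with a reaction energy in electronic energy between the minima at the two ends of the path at B3LYP-D3(BJ)/def2-SVP in the gas phase that comes to 9.7 kcal/mol.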